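How high is the barrier to turning the amide bond in this molecule? The structure is drawn as `s1c(NC(=O)c2ccc(cc2)F)nc2c(OC)cc[c:2]([N:3]([C:5]([CH3:7])=[O:1])[CH2:4][C:6](=O)[NH2:8])c12`. The step is a rotation around the bond from carbon to nitrogen in an N-aryl amide. Nitrogen N3 carries three groups: the acetyl carbon C5, which holds oxygen O1 and methyl carbon C7; the methylene carbon C4; and the aromatic carbon C2. Atom C2 belongs to the benzene ring of a fused benzothiazole, and it stands beside the ring-fusion carbon bonded to sulfur. That benzene ring also bears a methoxy group, while the thiazole ring bears an amide nitrogen acylated by a fluorobenzoyl group. From C4, the chain continues to C6, the carbonyl carbon of a primary amide whose nitrogen holds H8. The neural network potential OrbMol v2 produced both geometries and energies. The drawing leaves several questions open. Which group faces O1 at each end of the motion? How far does C5-N3 stretch on the way over? Does N3 keep its angle sum along the path? Does H8 stay near O1 throughout? How much energy separates the forms, and how much does the passage between them cost? The potential aims to copy ωB97M-V in def2-TZVPD. At the start C4 stands on the side of O1, and at the end C2 does. The torsion O1-C5-N3-C4 moves from about 0° at the start to 78° at the saddle point and to about -175° at the end. At the transition state the torsion angle O1-C5-N3-C2 comes to -71°; it is about -170° at the start and about -10° at the end. At the transition state both groups on N3 lean toward O1, one on each face of the carbonyl plane. C5-N3 comes to 1.44 Å in the transition structure, against 1.37 Å at the start and 1.39 Å at the end. C5-O1 measures 1.21 Å in the transition state, against 1.22 Å at the start and 1.21 Å at the end. C5-C7 moves from 1.51 Å through 1.50 Å at the saddle to 1.51 Å. The angle sum at N3 is 359° at the start, about 355° at the saddle point and 359° at the end. Just one of the two ways over the top was followed. At the transition state the contact H8···O1 reads 2.0 Å; it is 2.1 Å at the start and 3.5 Å at the end. The group joined through C4-C6 turns as well. The energies complete the account. Gas-phase electronic energy is meant, measured from the starting form. The passage from the starting form meets a barrier of 19.4 kcal/mol. One starting conformer underlies the barrier. The second minimum sits 6.1 kcal/mol above the first, and the path carries a barrier of 13.3 kcal/mol for the way back.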